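Let us put the step on the board and read it from the left: `C[C@H:6]1[CH:7]=[C:5](c2cccc(Cl)c2)[CH2:3][N:9]=[N:8]1>>C/[CH:6]=[CH:7]\[C:5](c1cccc(Cl)c1)=[CH2:3].[N:9]#[N:8]`. The forecaster thought of a ring that should split into a conjugated diene and dinitrogen. The step drawn here, read from left to right, is a retro-Diels-Alder loss of dinitrogen from a 3,6-dihydropyridazine to a diene.

We have the drawing in front of us, so let us walk around it slowly. The molecule on the left is a six-membered ring. Going around it we meet C6, C7, C5, C3, N9 and N8. C6 carries a methyl group and C5 carries a chlorophenyl group, while C3 is a plain methylene. The ring holds two double bonds, C7-C5 between carbons and N9-N8 between the nitrogens. Two bonds break, C6-N8 and C3-N9. C6-C7 rises to a double bond and C5-C3 rises to a double bond, C7-C5 drops to a single bond, and N9-N8 ends up as the triple bond of dinitrogen.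

Let us follow the line of thought from there. The forecaster reasoned that dinitrogen would be a very stable molecule to release. It reasoned that the diene should gain conjugation with the aryl group on C5. The forecaster concluded that the driving force would be enormous. The forecaster judged that the barrier would stay beneath what an all-carbon ring would need.

Next come the two bonds that break. The forecaster thought that they would be unequal. It reasoned that C6 should support partial positive or radical character with the help of its methyl group. It expected the unsubstituted C3 to get some help from the aryl-bearing C5, and it still expected C6-N8 to be stretched further than C3-N9.

Last comes the overall look. The forecaster argued that a strongly exothermic step should have a transition state that resembles the reactant. It pictured a ring that would be moderately expanded and a nitrogen-nitrogen bond that would still look like a double bond. The forecaster concluded that the transition state would be early.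

Now we turn to the calculation, and we should agree on what we count. Barriers are counted from the reactant at its lowest located minimum; unless something else is named they are given in electronic energy, in the gas phase, at ωB97M-V/def2-TZVP//B3LYP-D3(BJ)/def2-SVP. How much energy lies between the two sides of the board? Here the calculation gives a -33.3 kcal/mol reaction energy in electronic energy between the separate, relaxed molecules of the two sides at ωB97M-V/def2-TZVP//B3LYP-D3(BJ)/def2-SVP in the gas phase. And how high is the climb on the way there? The computed path has a barrier in electronic energy above the reactant at its lowest located minimum at ωB97M-V/def2-TZVP//B3LYP-D3(BJ)/def2-SVP in the gas phase that comes to 17.8 kcal/mol. The blind forecast of 28.0 kcal/mol for the barrier in electronic energy above the reactant at its lowest located minimum at ωB97M-V/def2-TZVP//B3LYP-D3(BJ)/def2-SVP in the gas phase lies 10.2 kcal/mol over the calculated value.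

Let us go to the top of that climb and look at the structure. The optimised saddle point carries a single imaginary frequency of 543i cm-1. We take the two bonds that break, which open the path with C6-N8 at 1.50 Å at the reactant end of the path and C3-N9 at 1.50 Å. In the optimised structure at the top we find C6-N8 at 1.90 Å at the transition state. The forecast of 2.25 Å for C6-N8 is 0.35 Å longer than the calculated value. On the other side of the ring the structure has C3-N9 at 1.82 Å. The forecast of 2.10 Å for C3-N9 is 0.28 Å longer than the calculated value.

Lengths are one measure, and we want a second one for how far each bond has travelled. By bond order is meant the Wiberg bond order in the IAO basis, by charge the IAO charge, at B3LYP-D3(BJ)/def2-SVP. On that measure the two bonds that break stand at a C6-N8 bond order of 0.53 at the transition state and a C3-N9 bond order of 0.59. The carbon frame carries a C6-C7 bond order of 1.29, a C5-C3 bond order of 1.25 and a C7-C5 bond order of 1.51. Between the nitrogens we read an N9-N8 bond order of 2.37. For the nitrogens we can also set the two ends side by side. One of them shows a charge of -0.10 e on N9 at the reactant end of the path and a charge of -0.06 e on N9 at the transition state. The other shows a charge of -0.10 e on N8 at the reactant end of the path and a charge of -0.07 e on N8 at the transition state.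

How is the motion shared in the mode that carries the molecule across the top? Of the stretching of the two breaking bonds in the imaginary mode, C6-N8 makes up 51%. And how far has the structure come by that point? C6-N8 has made 44% of its change in bond order at the transition state, and C3-N9 has made 39% of its change in bond order. The two breaking bonds have made 42% of their change in bond order on average. At the transition state, C6-N8 and C3-N9 are about equally far along. The path runs in one stage. As to the look of the top of the climb, the blind forecast that the transition state would be early does not hold: the saddle point is central.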